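Student: How high is the barrier for `C[C:4]#[N+:2][CH2-:3].COc1cccc([C:6]#[C:5]C)c1>>COc1cccc([C:6]2=[C:5](C)[C:4](C)=[N:2][CH2:3]2)c1`, and what does the transition state look like?

Tutor: The forecaster thought at once of a strongly exergonic step, and it expected a transition state that would come early, with long forming bonds. The step drawn here, read from left to right, is a 1,3-dipolar cycloaddition of a nitrile ylide to an alkyne. Partner A is `[CH2-:3][N+:2]#[C:4]C`, which bears N2, C3 and C4, and partner B is `C[C:5]#[C:6]c1cccc(OC)c1`, which bears C5 and C6.

Patience with the labels pays, so read the structures slowly. In partner A, C3 is a methylene end joined to N2, and N2 is joined to C4, which carries a methyl group. In partner B, C5 carries a methyl group and C6 carries a benzene ring with a methoxy group at the meta position. Partner B holds C5-C6 as a triple bond, and the product has it drawn as a double bond; N2-C4 in partner A likewise goes from triple to double. Two bonds form: C4-C5 and C3-C6. C3 has to reach C6 and C4 has to reach C5, so a ring closes. N2 stays in that ring, between C3 and C4. The product holds a five-membered ring.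

Now take the forecast as it stood before any number was known. The forecaster pictured partner A with a high-lying occupied orbital concentrated on C3, which is probably mistaken, as in such a nitrile ylide that orbital is usually larger on the nitrile carbon, C4. It reasoned from its picture that donation from C3 into the triple bond should be the main interaction. The forecaster argued that the ring on C6 should lower the empty orbital of partner B and favour bonding at C6, though the second part is probably mistaken, as such a ring usually favours bonding at the far carbon, C5. The forecaster concluded that C3-C6 should run considerably ahead of C4-C5. It expected C3-C6 to be the shorter contact at the transition state, and it expected C4-C5 to be noticeably longer. The forecaster reasoned that bringing two molecules together should cost entropy. It expected that cost to stand on top of the electronic barrier of a very reactive partner A meeting an unactivated internal triple bond.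

Let us go through the calculation in a patient order: lengths, then bonds, then charge, then energy. Open it at the saddle point, which carries a single imaginary frequency of 317i cm-1. Take the contact between the two methyl-bearing carbons: the optimised structure has C4-C5 measuring 2.36 Å at the transition state. The forecast of 2.55 Å for C4-C5 came out 0.19 Å too long. The contact on the side of the ring comes in with C3-C6 measuring 2.58 Å. The forecast of 2.25 Å for C3-C6 came out 0.33 Å too short. Placed next to each other, C4-C5 at the transition state, 2.36 Å, is shorter than C3-C6, 2.58 Å. The guess that C3-C6 would run ahead and be the shorter contact did not hold. For scale, the finished ring has C4-C5 measuring 1.48 Å at the product end of the path and C3-C6 measuring 1.51 Å.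

Lengths are one measure of a bond, and the electrons give another. The bond orders are of Wiberg's kind, in the IAO basis and the charges are IAO charges, at B3LYP-D3(BJ)/def2-SVP. The two new contacts have C4-C5 with a bond order of 0.23 at the transition state and C3-C6 with a bond order of 0.17. C4-C5 has covered 21% of the way to its product bond order, and C3-C6 has covered 17% of the way to its product bond order. On average the two forming bonds stand at 19% of their change in bond order. The blind forecast that the transition state would be early holds: this is an early transition state. The calculation adds that at the transition state, C4-C5 and C3-C6 are about equally far along, with a synchronicity of 0.88 at the transition state. Along the path the bonds change in one stage, and along the path C4-C5 and C3-C6 change together. Of the stretching of the two forming bonds in the imaginary mode, C4-C5 makes up 44%. The bonds already present in the two molecules show C5-C6 with a bond order of 2.51 at the transition state and C3-N2 with a bond order of 1.49.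

Charge passes between the molecules at this point: partner A has given up 0.15 e of charge at the transition state, and partner B has taken up 0.15 e of charge at the transition state. Among the frontier orbitals of the separate molecules, the gap from the HOMO of partner A to the LUMO of partner B at B3LYP-D3(BJ)/def2-SVP, 4.5 eV, is smaller than the gap from the HOMO of partner B to the LUMO of partner A at B3LYP-D3(BJ)/def2-SVP, 5.8 eV.

That leaves the energies you asked about. The level is ωB97M-V/def2-TZVP//B3LYP-D3(BJ)/def2-SVP in the gas phase and the energies are given in free energy (low modes after Grimme, 1 atm), unless something else is named; a barrier is counted from the separated molecules. Over the whole step, the calculation has a -75.1 kcal/mol reaction energy in free energy (low modes after Grimme, 1 atm) between the separate, relaxed molecules of the two sides at ωB97M-V/def2-TZVP//B3LYP-D3(BJ)/def2-SVP in the gas phase. Now the climb itself, split into what each molecule pays and what their contact returns. The 9.8 kcal/mol of electronic energy to distort partner A, the 7.7 kcal/mol of electronic energy to distort partner B and the electronic interaction energy of -10.7 kcal/mol between them add up to the barrier of 6.8 kcal/mol in electronic energy above the separated molecules at B3LYP-D3(BJ)/def2-SVP in the gas phase. The electronic distortion energy of partner B at B3LYP-D3(BJ)/def2-SVP in the gas phase, 7.7 kcal/mol, is smaller than that of partner A, 9.8 kcal/mol. The height you asked about is a barrier of 23.3 kcal/mol in free energy (low modes after Grimme, 1 atm) above the separated molecules at ωB97M-V/def2-TZVP//B3LYP-D3(BJ)/def2-SVP in the gas phase. The blind forecast of 22.0 kcal/mol for the barrier in free energy (low modes after Grimme, 1 atm) above the separated molecules at ωB97M-V/def2-TZVP//B3LYP-D3(BJ)/def2-SVP in the gas phase came out 1.3 kcal/mol too low, which counts as a hit.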